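`C[C:3]([CH3:5])=[C:8](C)[CH-:6][N+:1]#[C:4]C#N`

Notes to self. One change between the two structures: the group on C4 is a cyano group in one member and an ethyl group in the other, and nothing else differs.

Cyano member: `C[C:3]([CH3:5])=[C:8](C)[CH-:6][N+:1]#[C:4]C#N>>C[C:3](=[CH2:5])/[C:8](C)=[CH:6]\[N:1]=[CH:4]\C#N`. Ethyl member: `CC[C:4]#[N+:1][CH-:6][C:8](C)=[C:3](C)[CH3:5]>>CC/[CH:4]=[N:1]/[CH:6]=[C:8](/C)[C:3](C)=[CH2:5]`.

Reading the drawings: in both reactants N1 carries the plus charge, C6 carries the minus charge, and C4 is triple-bonded to N1. C5 is a methyl carbon on C3, and H5 is one of its hydrogens. H5 moves across: H5-C5 breaks and H5-C4 forms in the same step. The varied group sits directly on C4, an atom that gains a bond. Around the chain, C5-C3 rises to a double bond, C8-C6 rises to a double bond, C3-C8 drops to a single bond, and N1-C4 drops to a double bond.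

Open questions for this pair. How high is the barrier with each group on C4? How far has each of the two bonds, H5-C4 and H5-C5, come at the transition state? What charge sits on C4 there? Where does each step end?

Unless something else is named, barriers are counted from the reactant at its lowest located minimum and given in electronic energy, in the gas phase, at ωB97M-V/def2-TZVP//B3LYP-D3(BJ)/def2-SVP. Going from the cyano member to the ethyl member lowers the barrier in electronic energy above the reactant at its lowest located minimum at ωB97M-V/def2-TZVP//B3LYP-D3(BJ)/def2-SVP in the gas phase by 1.8 kcal/mol, from 16.6 kcal/mol to 14.8 kcal/mol.

Now the transition states. The bond orders are of Wiberg's kind, in the IAO basis and the charges are IAO charges, at B3LYP-D3(BJ)/def2-SVP. The new bond H5-C4 lands on the carbon that carries the varied group, and H5-C5 is its counterpart, so these two get looked at as a pair. H5-C5 and H5-C4 are about equally far along at the transition state of the cyano member, and at the transition state of the ethyl member, H5-C5 and H5-C4 are about equally far along. The transition state is central in both members. The two members are about the same in the mean share of their change in bond order that the two forming and breaking bonds have made, the charge on C5 and the synchronicity, all at the transition state.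

Next, C4 itself, the atom with the varied group. The charge on C4 at the transition state of the cyano member, -0.03 e, is more negative than that at the transition state of the ethyl member, 0.02 e. The travelling hydrogen H5 shows 0.14 e on H5 at the transition state of the cyano member, and 0.12 e on H5 at the transition state of the ethyl member.

Where does each step end? The products are `C=C(C)/C(C)=C\N=C\C#N` and `C=C(C)/C(C)=C\N=C\CC`. The reaction energy in electronic energy between the reactant and the product, each at its lowest located minimum at ωB97M-V/def2-TZVP//B3LYP-D3(BJ)/def2-SVP in the gas phase for the ethyl member, -28.1 kcal/mol, is lower than that for the cyano member, -24.3 kcal/mol.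

Final item for later, the two barriers once more: the barrier in electronic energy above the reactant at its lowest located minimum at B3LYP-D3(BJ)/def2-SVP in the gas phase for the ethyl member, 12.2 kcal/mol, is lower than that for the cyano member, 13.9 kcal/mol.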